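`C[C:10]1=[CH:6][CH2:8][CH:5]=[C:1](C(=O)C(F)(F)F)[CH2:4]1`

The bond H8-H4 forms, and H8-C8 and C4-H4 break, in `C[C:10]1=[CH:6][CH2:8][CH:5]=[C:1](C(=O)C(F)(F)F)[CH2:4]1>>C[c:10]1[cH:6][cH:8][cH:5][c:1](C(=O)C(F)(F)F)[cH:4]1.[H][H]`.

The step drawn here, read from left to right, is a loss of dihydrogen from a cyclohexa-1,4-diene to an arene.

What is the reactant? It is a six-membered carbon ring with two double bonds, C10-C6 and C1-C5. C8 and C4, the two ring methylene carbons, lie between those double bonds, and each carries two hydrogens. H8 is one of the pair on C8, and H4 is one of the pair on C4.

What sits next to the reacting carbons? C4 has C10 and C1 as ring neighbours. C10 bears a methyl group, and C1 bears a trifluoroacetyl group, a ketone carbonyl whose other substituent is a trifluoromethyl group. C8 has C6 and C5 as ring neighbours, and each of these bears one hydrogen.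

What becomes of the ring? It is the arene of an aryl ketone. C8-C6, C8-C5, C10-C4 and C4-C1 gain double-bond character, and C6-C10 and C1-C5 are drawn as ring bonds of the arene.

Each barrier stands above the reactant at its lowest located minimum; a solvent model enters by single points alone, on the geometries optimised in the gas phase; one level serves throughout, B3LYP-D3(BJ)/def2-SVP, and the energies are electronic. This step's barrier is 46.5 kcal/mol in a conductor-like polarizable continuum model of acetonitrile and 46.8 kcal/mol in the SMD (solvation model based on density) continuum model of acetonitrile: a change of +0.3 kcal/mol. Among the steps counted for the class, 117 in all, the median of the shifts is +0.3 kcal/mol, and +0.2 kcal/mol to +0.3 kcal/mol is the span of eight in ten; this step is one of the counted; it lies at the upper edge of that span. Turning to a further step of this class, the barrier in the SMD model of acetonitrile is estimated as the one in the conductor-like model of acetonitrile plus 0.3 kcal/mol, plus or minus 0.1 kcal/mol, the span's greatest distance from the median; that margin is on the change of model alone. For the step at hand, 46.5 kcal/mol plus 0.3 kcal/mol gives 46.8 kcal/mol, the very value computed in the SMD model of acetonitrile, to the tenth; without the 0.3 kcal/mol of the rule the gap is 0.3 kcal/mol.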